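`C[Si](C)(C)[C:9]1=[C:8](Cl)[CH2:4][S:1](=O)(=O)[CH2:5]1>>C[Si](C)(C)[C:9]([C:8](Cl)=[CH2:4])=[CH2:5].O=[S:1]=O`

`CC(C)(C)[C:9]1=[C:8](Cl)[CH2:4][S:1](=O)(=O)[CH2:5]1>>CC(C)(C)[C:9]([C:8](Cl)=[CH2:4])=[CH2:5].O=[S:1]=O`

One class holds both reactions shown: taken from left to right as drawn, either one is a cheletropic loss of sulfur dioxide from a 3-sulfolene to a diene.

One group on C9 is all that is changed between the two structures: a trimethylsilyl group in the trimethylsilyl member, a tert-butyl group in the tert-butyl member. In both members the left-hand side is one molecule, a five-membered ring that contains a sulfur atom bearing two oxygens and a double bond between two carbons, one of which carries chlorine and the other the changed group. The right-hand side is two molecules: sulfur dioxide, which holds S1, and an open-chain diene, which holds C4, C8, C9 and C5 in that sequence. The bonds C4-S1 and C5-S1 are gone on the right-hand side, and the ring is open. C4-C8 and C9-C5, single on the left-hand side, are double on the right-hand side; C8-C9, double on the left-hand side, is single on the right-hand side. The changed group is bonded to C9 on both sides, through silicon in the trimethylsilyl member and through a quaternary carbon in the tert-butyl member. C9 is itself an atom whose bonds change. On the left-hand side it is a ring atom next to C5, which holds one of the two bonds to S1. On the right-hand side it is an inner carbon of the diene, next to the methylene end C5 and to C8, which bears the chlorine.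

Reaction energies are ranked with their signs, the more negative being the lower, and not ranked at 1.0 kcal/mol or less apart; neither the level nor the medium changes: each number is a reaction energy at B3LYP-D3(BJ)/def2-SVP in the gas phase; both reaction energies are defined alike: the difference between the separate, relaxed molecules of the two sides, with the left-hand side subtracted; reactants and products keep the structures optimised at B3LYP-D3(BJ)/def2-SVP, where their harmonic frequencies are computed as well; in the free energies the temperature is 298.15 K and each molecule is an ideal gas at 1 atm; where one molecule becomes two, vibration is traded for the free motion of a further molecule, and the entropy so gained puts the reaction energy in free energy below the electronic one.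

The trimethylsilyl member's reaction energy in electronic energy amounts to 11.0 kcal/mol, the tert-butyl member's to 9.7 kcal/mol; the difference comes to 1.3 kcal/mol, and the lower value belongs to the tert-butyl member.

Taken in free energy, the reaction energy is -5.5 kcal/mol in the trimethylsilyl member's case and -6.7 kcal/mol in the tert-butyl member's: the tert-butyl member is lower in reaction energy by 1.2 kcal/mol.

The difference, the tert-butyl member's reaction energy less the trimethylsilyl member's, is itself a reaction energy: that of a formal exchange, the tert-butyl member's reaction run forwards and the trimethylsilyl member's run backwards.

The trimethylsilyl member's reaction energy shifts by -16.5 kcal/mol between electronic energy and free energy; the tert-butyl member's shifts by -16.4 kcal/mol; the difference between the two changes by 0.1 kcal/mol, from -1.3 kcal/mol to -1.2 kcal/mol.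

For this class the count runs over 365 pairs, which draw on 285 reactions: signs aside, the median is 16.4 kcal/mol for a reaction energy's shift and 0.4 kcal/mol for a difference's change, and 0.8 kcal/mol bounds the change in eight pairs out of ten; for the 269 pairs that can be ranked in electronic energy, the ranking in free energy is the same in 248, reversed in none and too close to call in 21; this pair is part of that count.

If a further pair from the class is to be judged, carry the difference in electronic energy over unchanged; eight times out of ten the difference in free energy lies within 0.8 kcal/mol of that; in 248 of the 269 ranked pairs the lower member stays the same; single reaction energies are shifted at least twice as much, 16.4 kcal/mol against 0.4 kcal/mol in the median; the accuracy of the harmonic treatment is not what these counts test.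

For this pair the rule is off by 0.1 kcal/mol, a miss within the 0.8 kcal/mol that covers eight pairs in ten; the tert-butyl member stays the lower member, in electronic energy and in free energy.

How often such an estimate holds was counted on some computed cases of the class; for further cases it may hold less often.

A basis as small as def2-SVP describes oxidised sulfur poorly. With the geometries unchanged, a better level, ωB97M-V/def2-TZVP, gives electronic reaction energies of +19.8 kcal/mol for the trimethylsilyl member and +18.5 kcal/mol for the tert-butyl member. In free energy that makes +3.3 kcal/mol for the trimethylsilyl member and +2.1 kcal/mol for the tert-butyl member, which is uphill, not downhill.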